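Look at the two molecules on the board: `Clc1ccccc1[N:3]=[N+:2]=[N-:6]` and `CO/[CH:1]=[CH:9]/C#N`. What sits on the atoms that will react? In the azide, N3 carries a chlorophenyl ring, with the chlorine on the ring carbon next to the one bound to N3. N2 stands in the middle of the nitrogen chain, and N6 at its end carries nothing at all. In the alkene, C1 and C9 share the double bond. C1 bears the methoxy group, C9 bears the cyano group, and each of the two also has one hydrogen.

What can you make from these two? The two ends of the azide, N3 and N6, have to join the two alkene carbons, and there are two ways to pair them. Two bonds form on each path. On the cyano-bearing carbon at terminal nitrogen path, N3-C1 and N6-C9 form, and you arrive at `CO[C@@H:1]1[N:3](c2ccccc2Cl)[N:2]=[N:6][C@H:9]1C#N`. On the cyano-bearing carbon at substituted nitrogen path, N3-C9 and N6-C1 form, and you arrive at `CO[C@@H:1]1[N:6]=[N:2][N:3](c2ccccc2Cl)[C@H:9]1C#N`. Either way C1-C9 and N3-N2 drop to single bonds, and a ring of five atoms closes from N3, N2, N6, C1 and C9. The two products differ in the neighbour of C9, the carbon with the cyano group: N6 in one, N3 in the other.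

Which pairing would you bet on from the drawings alone? The forecaster reasoned that the methoxy group and the cyano group would polarize the alkene, with C9 electron-rich and C1 electron-poor. It reasoned that the azide would be polarized as well, with N3 as its nucleophilic end and N6 as its electrophilic end. The forecaster argued that C9 should therefore bond to N6 and C1 to N3. The forecaster judged that the reverse pairing would be mismatched. Both the methoxy group and the cyano group should point the same way. The forecaster expected that the cyano-bearing carbon at terminal nitrogen path would have the lower barrier, and it guessed a figure for the gap between the two paths.

Now to the energies: the level is ωB97M-V/def2-TZVP//B3LYP-D3(BJ)/def2-SVP in the gas phase, the energies are given in electronic energy and a barrier is counted from the separated molecules, unless something else is named. On the barriers themselves, the blind forecast that the cyano-bearing carbon at terminal nitrogen path would have the lower barrier holds: the barrier in electronic energy above the separated molecules at ωB97M-V/def2-TZVP//B3LYP-D3(BJ)/def2-SVP in the gas phase on the cyano-bearing carbon at substituted nitrogen path, 22.9 kcal/mol, is higher than that on the cyano-bearing carbon at terminal nitrogen path, 19.7 kcal/mol. The blind forecast of 5.0 kcal/mol for the gap by which the cyano-bearing carbon at terminal nitrogen path would lie below the other, both barriers taken in electronic energy above the separated molecules at ωB97M-V/def2-TZVP//B3LYP-D3(BJ)/def2-SVP in the gas phase, came out 1.8 kcal/mol too large, which counts as a hit.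

Next, follow each path up to its saddle point, the structure at the top of the climb. At each saddle point the reacting atoms form a ring of five atoms, the same five that you named in the products. Where on the path do these structures stand? One convention comes in here: the bond orders are of Wiberg's kind, in the IAO basis and the charges are IAO charges, at B3LYP-D3(BJ)/def2-SVP. The transition state is central in both paths.

Now the two new bonds. One saddle point shows 2.05 Å for N3-C1 and 2.10 Å for N6-C9 at the transition state of the cyano-bearing carbon at terminal nitrogen path. The rival saddle point shows 2.10 Å for N3-C9 and 2.01 Å for N6-C1 at the transition state of the cyano-bearing carbon at substituted nitrogen path.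

Put on one scale, the barrier in electronic energy above the separated molecules at ωB97M-V/def2-TZVP//B3LYP-D3(BJ)/def2-SVP in the gas phase of the cyano-bearing carbon at substituted nitrogen path lies 3.2 kcal/mol above that of the cyano-bearing carbon at terminal nitrogen path. The cyano-bearing carbon at terminal nitrogen path is favoured over the cyano-bearing carbon at substituted nitrogen path, of the paths computed. You can also look at a second pair of barriers, where the barrier in electronic energy above the separated molecules at B3LYP-D3(BJ)/def2-SVP in the gas phase on the cyano-bearing carbon at terminal nitrogen path, 15.0 kcal/mol, is lower than that on the cyano-bearing carbon at substituted nitrogen path, 18.5 kcal/mol. What about the products? Here the reaction energy in electronic energy between the separate, relaxed molecules of the two sides at ωB97M-V/def2-TZVP//B3LYP-D3(BJ)/def2-SVP in the gas phase on the cyano-bearing carbon at terminal nitrogen path, -25.3 kcal/mol, is lower than that on the cyano-bearing carbon at substituted nitrogen path, -23.2 kcal/mol.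

How is the charge shared out at the saddle points? Start with the two alkene carbons. At one saddle point they carry 0.15 e on C1 at the transition state of the cyano-bearing carbon at terminal nitrogen path and -0.25 e on C9. At the other they carry 0.10 e on C1 at the transition state of the cyano-bearing carbon at substituted nitrogen path and -0.18 e on C9. What about N6, the atom at the end of the azide? The charge on N6 at the transition state of the cyano-bearing carbon at terminal nitrogen path, -0.14 e, is more positive than that at the transition state of the cyano-bearing carbon at substituted nitrogen path, -0.19 e. Does the charge on N6 at the transition state go along with the barrier here? In this pair the lower barrier in electronic energy above the separated molecules at ωB97M-V/def2-TZVP//B3LYP-D3(BJ)/def2-SVP in the gas phase goes with the less negative charge on N6 at the transition state.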